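Two bonds must break in `C[C@H:5]1[CH:2]=[C:3](C2CC2)[CH2:7][N:1]=[N:4]1>>C/[CH:5]=[CH:2]/[C:3](C1CC1)=[CH2:7].[N:1]#[N:4]`: C5-N4 and C7-N1. Four more bonds change their order as drawn. C5-C2 rises to a double bond and C3-C7 rises to a double bond, C2-C3 drops to a single bond, and N1-N4 rises to a triple bond. As drawn, from left to right, this step is a retro-Diels-Alder loss of dinitrogen from a 3,6-dihydropyridazine to a diene.

The reactant is a ring of six atoms, with C5, C2, C3, C7, N1 and N4 in that order around it. C5 carries a methyl group and is a stereocentre in the reactant. C3 carries a cyclopropyl group, and C7 is a methylene carbon. The cyclopropyl ring holds none of the changing bonds and stands intact in the drawn product. N1 and N4 leave as a molecule of their own. What remains is an open chain of four carbons, C5, C2, C3 and C7, with the C5-C2 double bond drawn trans.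

The saddle point and the minima on both sides were optimised at B3LYP-D3(BJ)/def2-SVP. Single-point energies at M06-2X/6-31G(d) and at ωB97X-D/def2-TZVP were then taken on those structures. Two questions are open for this one saddle point. How high is the barrier at each of these levels? And how far does each single-point value lie from the value at the level of the geometry?

For the energies that come next, unless something else is named, an energy here is an electronic energy at B3LYP-D3(BJ)/def2-SVP in the gas phase, and a barrier is counted from the reactant at its lowest located minimum. The calculation gives the step a 9.7 kcal/mol barrier in electronic energy above the reactant at its lowest located minimum at B3LYP-D3(BJ)/def2-SVP in the gas phase. The first single point gives a 12.5 kcal/mol barrier in electronic energy above the reactant at its lowest located minimum at M06-2X/6-31G(d)//B3LYP-D3(BJ)/def2-SVP in the gas phase. The second single point gives a 13.7 kcal/mol barrier in electronic energy above the reactant at its lowest located minimum at ωB97X-D/def2-TZVP//B3LYP-D3(BJ)/def2-SVP in the gas phase.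

Now the whole step, from the ring to the diene and dinitrogen. Its energy balance comes out as a reaction energy of -30.9 kcal/mol in electronic energy between the separate, relaxed molecules of the two sides at B3LYP-D3(BJ)/def2-SVP in the gas phase. The first single point gives a reaction energy of -30.8 kcal/mol in electronic energy between the separate, relaxed molecules of the two sides at M06-2X/6-31G(d)//B3LYP-D3(BJ)/def2-SVP in the gas phase. The second gives a reaction energy of -34.3 kcal/mol in electronic energy between the separate, relaxed molecules of the two sides at ωB97X-D/def2-TZVP//B3LYP-D3(BJ)/def2-SVP in the gas phase.

Back to the saddle point, and to the differences in its barrier, taken in the same order. In the calculation, in electronic energy in the gas phase, the change from B3LYP-D3(BJ)/def2-SVP to M06-2X/6-31G(d)//B3LYP-D3(BJ)/def2-SVP raises the barrier, counted from the reactant at its lowest located minimum, by 2.8 kcal/mol. Computed in the same way, in electronic energy in the gas phase, the change from B3LYP-D3(BJ)/def2-SVP to ωB97X-D/def2-TZVP//B3LYP-D3(BJ)/def2-SVP raises the barrier, counted from the reactant at its lowest located minimum, by 4.0 kcal/mol.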